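`C/[C:7](N)=[N:5]\[C:8](N)=[N:6]/O`

Let us start with the ring in which the bonds change: at the saddle point the reacting atoms C7, N5, C8 and N6 form a ring of four atoms. We draw the reactant as `C/[C:7](N)=[N:5]\[C:8](N)=[N:6]/O`. It is an open chain. C7 carries a methyl group and an amino group and is doubly bonded to N5. N5 is singly bonded to C8, which carries the second amino group. C8 is doubly bonded to N6, and N6 bears the hydroxyl group.

Now the product, `C[C:7]1(N)[N:6](O)[C:8](N)=[N:5]1`. The chain ends have met: C7-N6 forms. C7-N5 drops to a single bond. C8-N5 rises to a double bond. C8-N6 drops to a single bond. One bond forms, nothing breaks, and the two double bonds of the chain leave one double bond in the product. The methyl group, both amino groups and the hydroxyl group stay on the atoms that held them.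

What do we want to know about this closure? How high is the barrier, and how much does the answer depend on the level that we ask? Where does the product end lie relative to the reactant end? To speak of energies we need a convention, and ours is this: unless something else is named, an energy here is an electronic energy at B3LYP-D3(BJ)/def2-SVP in the gas phase, and a barrier is counted from the minimum at the reactant end of the path. All three structures, the saddle point and the two minima beside it, were optimised at that level, and every other level we look at is a single point on those structures.

We begin at the geometry's own level, where the closure has a 44.1 kcal/mol barrier in electronic energy above the minimum at the reactant end of the path at B3LYP-D3(BJ)/def2-SVP in the gas phase. For the product end, we write next to it a reaction energy in electronic energy between the minima at the two ends of the path at B3LYP-D3(BJ)/def2-SVP in the gas phase that comes to 23.5 kcal/mol.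

Next we take away the dispersion term and keep everything else, and the board shows a 44.3 kcal/mol barrier in electronic energy above the minimum at the reactant end of the path at B3LYP/def2-SVP//B3LYP-D3(BJ)/def2-SVP in the gas phase. As for what the term does, at B3LYP-D3(BJ)/def2-SVP, in electronic energy, the D3(BJ) dispersion term moves the barrier, counted from the minimum at the reactant end of the path, by 0.2 kcal/mol, which counts as about the same.

Then we turn to the next level in line, with a 45.7 kcal/mol barrier in electronic energy above the minimum at the reactant end of the path at M06-2X/def2-TZVP//B3LYP-D3(BJ)/def2-SVP in the gas phase. Against our starting level, going from B3LYP-D3(BJ)/def2-SVP to M06-2X/def2-TZVP//B3LYP-D3(BJ)/def2-SVP, in electronic energy in the gas phase, raises the barrier, counted from the minimum at the reactant end of the path, by 1.6 kcal/mol. The product end there has a reaction energy in electronic energy between the minima at the two ends of the path at M06-2X/def2-TZVP//B3LYP-D3(BJ)/def2-SVP in the gas phase that comes to 20.2 kcal/mol.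

One level remains on our list, and for it we write a 43.3 kcal/mol barrier in electronic energy above the minimum at the reactant end of the path at ωB97M-V/def2-TZVP//B3LYP-D3(BJ)/def2-SVP in the gas phase. Beside it stands a reaction energy in electronic energy between the minima at the two ends of the path at ωB97M-V/def2-TZVP//B3LYP-D3(BJ)/def2-SVP in the gas phase that comes to 18.7 kcal/mol. Set against the level of the geometries, going from B3LYP-D3(BJ)/def2-SVP to ωB97M-V/def2-TZVP//B3LYP-D3(BJ)/def2-SVP, in electronic energy in the gas phase, moves the barrier, counted from the minimum at the reactant end of the path, by 0.9 kcal/mol, which counts as about the same.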